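In `[F:6][C:3][F:1].CC[C:2]#[C:5]c1ccccc1Cl>>CC[C:2]1=[C:5](c2ccccc2Cl)[C@@:3]1([F:6])[F:1]`, which bonds have to be made, which have to be broken, and what is each molecule on the two sides?

The step drawn here, read from left to right, is an addition of a singlet carbene to an alkyne (a cyclopropene forms).

Two bonds have to be made, C3-C2 and C3-C5, and both start from the same carbon, C3. The drawing breaks no bond outright. C2-C5 is drawn as a triple bond on the left and as a double bond on the right.

Take the left side now. One molecule is difluorocarbene, `[F:6][C:3][F:1]`: a neutral carbon, C3, that carries two fluorine atoms, F6 and F1, and has two bonds in all. The other, `CC[C:2]#[C:5]c1ccccc1Cl`, is an alkyne with its triple bond between C2 and C5. C2 bears an ethyl group. C5 bears a phenyl ring with a chlorine atom on the ring carbon next to the one bonded to C5.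

On the right stands a single molecule, the cyclopropene `CC[C:2]1=[C:5](c2ccccc2Cl)[C:3]1([F:6])[F:1]`. Its three-membered ring is made of C2, C3 and C5. C3 has four single bonds there, to C2, C5, F6 and F1.

One set of geometries, optimised at B3LYP-D3(BJ)/def2-SVP, serves both levels; reaction energies are differences between the separate, relaxed molecules of the two sides; the comparison is of electronic energies in the gas phase.

The reaction energy of this step is -58.7 kcal/mol at B3LYP-D3(BJ)/def2-SVP, -51.1 kcal/mol at B3LYP-D3(BJ)/def2-TZVP; that is a shift of +7.6 kcal/mol.

Over 239 counted steps of this class, the shift has its median at +8.1 kcal/mol; +6.8 kcal/mol to +9.2 kcal/mol holds eight of ten; this step, one of those counted, lies inside that span.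

With a further step of this class in hand, its reaction energy at B3LYP-D3(BJ)/def2-SVP plus 8.1 kcal/mol stands for the one at B3LYP-D3(BJ)/def2-TZVP, with a margin of 1.3 kcal/mol, as far as that span reaches from the median; what the margin covers is the shift's spread among the counted steps, not the error of either level.

This step by the rule: -58.7 kcal/mol plus 8.1 kcal/mol comes to -50.6 kcal/mol; the value computed at B3LYP-D3(BJ)/def2-TZVP is -51.1 kcal/mol, a gap of 0.5 kcal/mol, inside the margin.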